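In `C[C:8](=[O:7])[N:5](C)[SiH2:9]c1ccncc1>>C/[C:8]([O:7][SiH2:9]c1ccncc1)=[N:5]\C`, the bond Si9-O7 has to form and the bond Si9-N5 has to break. On the left, Si9 carries two hydrogens and a pyridine ring, bonded through a ring carbon, and its fourth bond goes to N5. N5 in turn carries a methyl group and the carbonyl carbon C8, and C8 bears a second methyl group and, by a double bond, O7. N5 and O7 are therefore both neighbours of C8. Counted along this chain, Si9 starts on the atom at one end, N5, and finishes on the atom at the other end, O7, with C8 between them. On the right, Si9 keeps its two hydrogens and its ring, and its fourth bond goes to O7. N5 keeps its methyl group and C8 keeps its own. In the drawing, N5-C8 rises to a double bond, and C8-O7 drops to a single bond. The pyridine ring has its nitrogen opposite the carbon that holds Si9, and it is drawn the same on both sides. The step drawn here, read from left to right, is a 1,3-shift of a silyl group from nitrogen to oxygen.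

The structures leave open how high the path climbs and where along it the transition state stands. Throughout, unless something else is named, barriers are counted from the minimum at the reactant end of the path and given in electronic energy, in the gas phase, at B3LYP-D3(BJ)/def2-SVP. Here, bond orders are Wiberg bond orders in the IAO basis and charges are IAO charges. The path runs in one stage. Si9 is the atom to watch, with its distances to O7 and to N5. What do these distances look like on the climb? The point at 24% of the stretch of the path in which the bonds change has an electronic energy at B3LYP-D3(BJ)/def2-SVP in the gas phase of 8.6 kcal/mol above the minimum at the reactant end of the path, with 2.20 Å for Si9-O7 (bond order 0.21), 1.86 Å for Si9-N5 (0.68).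

Where does the transition state lie? Judged by how far the bond changes have come at the transition state, 55% on average (under 40% early, over 60% late), the transition state is central; the per cent of the stretch says where it lies on the way, which is another measure. Measured along the path, 51% of the stretch of the path in which the bonds change lies before the transition state. How high is the barrier that this path has to cross? The calculation finds a 13.7 kcal/mol barrier above the minimum at the reactant end of the path, in electronic energy at B3LYP-D3(BJ)/def2-SVP in the gas phase. Beside it stands an 11.3 kcal/mol barrier above the minimum at the reactant end of the path, in electronic energy at ωB97M-V/def2-TZVP//B3LYP-D3(BJ)/def2-SVP in the gas phase.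

What do Si9-O7 and Si9-N5 look like on the descent? The point at 98% of the stretch of the path in which the bonds change has an electronic energy at B3LYP-D3(BJ)/def2-SVP in the gas phase of 7.7 kcal/mol above the minimum at the reactant end of the path, with 1.73 Å for Si9-O7 (bond order 0.70), 2.53 Å for Si9-N5 (0.13). At 98% of that stretch the path is not yet at its end: the energy there lies 2.1 kcal/mol above the minimum at the product end of the path. The calculation gives a reaction energy that comes to 5.6 kcal/mol between the minima at the two ends of the path, in electronic energy at B3LYP-D3(BJ)/def2-SVP in the gas phase.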